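What changes, bond by bond, between the two sides of this step, and where does the step stand in its class? In the reaction as drawn, `C/[N:3]=[CH:2]/[CH:9]=[CH:8]\[O:4][C:1](=O)N1CCOCC1>>C[N:3](/[CH:2]=[CH:9]\[CH:8]=[O:4])[C:1](=O)N1CCOCC1`, a methyl group sits on N3, and the carbonyl carbon C1 bears the nitrogen of a morpholine ring.

The step drawn here, read from left to right, is a 1,5-shift of an acyl group from oxygen to nitrogen.

The reactant is one open chain: N3 is double-bonded to C2, C2 is singly bonded to C9, C9 is double-bonded to C8, and C8 is bonded to O4. C2, C9 and C8 each carry one hydrogen. O4 links this chain to C1, and the reactant is an enol carbamate with an imine at the other end of the chain. C1 passes from O4 to N3: N3-C1 forms and O4-C1 breaks. N3-C2 drops to a single bond, C2-C9 rises to a double bond, C9-C8 drops to a single bond, and C8-O4 rises to a double bond. The product is a urea: C1 bears its carbonyl oxygen, the morpholine nitrogen and N3. N3 has three carbon partners, namely the methyl group, C1 and C2. The chain now ends in an aldehyde, with O4 as its oxygen. Neither side carries a formal charge.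

The energies are electronic, in the gas phase; reaction energies are differences between the reactant and the product, each at its lowest located minimum; both levels are run on one set of geometries, from B3LYP-D3(BJ)/def2-SVP. At B3LYP-D3(BJ)/def2-SVP this step's reaction energy is -5.3 kcal/mol; at B3LYP-D3(BJ)/def2-TZVP it is -2.6 kcal/mol: a shift of +2.7 kcal/mol. In this class, with 156 steps counted, shifts run from +0.6 kcal/mol to +2.4 kcal/mol in eight cases of ten, with a median of +1.5 kcal/mol; this step, one of those counted, lies over that span. As to a further step of the class, the class's rule gives that step's reaction energy at B3LYP-D3(BJ)/def2-TZVP as the one at B3LYP-D3(BJ)/def2-SVP plus 1.5 kcal/mol, usually to within 0.9 kcal/mol, that span's farthest reach from its median; what the margin covers is the shift's spread among the counted steps, not the error of either level. On this step: -5.3 kcal/mol plus 1.5 kcal/mol gives -3.8 kcal/mol; the calculation at B3LYP-D3(BJ)/def2-TZVP has -2.6 kcal/mol; the two values lie 1.2 kcal/mol apart, outside the margin.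

How often such an estimate holds was counted on some computed cases of the class; for further cases it may hold less often.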